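`COC(=O)[C:5]1=[CH:6][C@H:4]2[C@@H](Br)[C@@H](C)[C@@H:7]1[O:2][C:9]2=O`

The bonds that have to break are C4-C9 and C7-O2, in the reaction `COC(=O)[C:5]1=[CH:6][C@H:4]2[C@@H](Br)[C@@H](C)[C@@H:7]1[O:2][C:9]2=O>>COC(=O)[C:5]1=[CH:7][C@H](C)[C@H](Br)[CH:4]=[CH:6]1.O=[C:9]=[O:2]`. As drawn, from left to right, this step is a retro-Diels-Alder loss of carbon dioxide from the bicyclic adduct of a 2-pyrone and an alkene. No bond has to be made between atoms that are unbonded in the reactant. The reactant is built on a six-membered carbocycle of C4, C6, C5, C7 and two saturated carbons, and C4 and C7 are its bridgehead carbons, each carrying one hydrogen. C4 is bonded to the ring carbon that bears the bromine, and C7 is bonded to the ring carbon that bears the methyl group. One bridge between C4 and C7 is the lactone unit: C9 is a carbonyl carbon bonded to C4, and O2 links C9 to C7. A second bridge is the C5-C6 double bond, in which C5 bears the methyl ester group and C6 bears one hydrogen. Loss of C4-C9 and C7-O2 releases C9 and O2 as `O=[C:9]=[O:2]`, in which O2-C9 rises to a double bond. In the ring, C6-C5 drops to a single bond, while C4-C6 and C5-C7 each rise to a double bond. The product `COC(=O)[C:5]1=[CH:7][C@H](C)[C@H](Br)[CH:4]=[CH:6]1` is a cyclohexadiene whose conjugated diene runs C7, C5, C6, C4, with the ester group on the inner carbon C5 and one hydrogen on each of the other three. In this class one molecule passes through the saddle point; its barriers here are measured from the reactant at its lowest located minimum, at B3LYP-D3(BJ)/def2-SVP, gas phase, on that level's own geometries and harmonic frequencies. The energy that vibrations keep at absolute zero, the zero-point energy, differs between starting point and saddle point: that difference is added to the electronic barrier. This step's barrier is 32.5 kcal/mol in electronic energy and 29.9 kcal/mol with zero-point energy: a correction of -2.6 kcal/mol. Over 413 counted steps of the class: a median correction of -2.6 kcal/mol, -2.7 kcal/mol to -2.4 kcal/mol for four in five; this step's correction lies inside that range. The rule to carry over: electronic barrier less 2.6 kcal/mol gives the barrier with zero-point energy, within 0.2 kcal/mol for at least four in five counted steps. Applied here the rule yields 29.9 kcal/mol, the calculation 29.9 kcal/mol; that leaves 0.0 kcal/mol, which is inside the margin.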